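Start with what is drawn: `c1coc(N=[C:1]=[N:4]c2ccco2)c1.[O:2]=[CH:7][OH:8]>>c1coc(/N=[C:1](/[NH:4]c2ccco2)[O:2][CH:7]=[O:8])c1`. C1, the central carbon of the carbodiimide, sits between two nitrogens, N4 and one without a label. Each nitrogen carries a furan ring, bound through the ring carbon next to the ring oxygen. In the acid, C7 carries a hydrogen, a double bond to O2 and a single bond to O8, and O8 holds H8. What has to change? N4-H8 forms, C1-O2 forms and O8-H8 breaks. N4-C1 drops to a single bond, O2-C7 drops to a single bond and C7-O8 rises to a double bond. The step drawn here, read from left to right, is an addition of a carboxylic acid to a carbodiimide over a ring of six, giving the O-acylisourea.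

A barrier for this step is a barrier at some level, so the level needs asking about. The saddle point and the minima on both sides were optimised at B3LYP-D3(BJ)/def2-SVP, and each other level here is a single point on those structures. How high is the barrier at the geometry's own level? What does a bigger basis set give on the same structures? And what does another functional give with that bigger basis set?

What follows is electronic energy at B3LYP-D3(BJ)/def2-SVP in the gas phase, with each barrier counted from the separated molecules, wherever nothing else is named. For the geometry's own level, the calculation finds a barrier that comes to 6.1 kcal/mol above the separated molecules, in electronic energy at B3LYP-D3(BJ)/def2-SVP in the gas phase. Keep the functional and change the basis set, and the step has a barrier that comes to 11.7 kcal/mol above the separated molecules, in electronic energy at B3LYP-D3(BJ)/def2-TZVP//B3LYP-D3(BJ)/def2-SVP in the gas phase. Keep that basis set and change the functional, and the same geometries yield a barrier that comes to 12.5 kcal/mol above the separated molecules, in electronic energy at ωB97M-V/def2-TZVP//B3LYP-D3(BJ)/def2-SVP in the gas phase.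

What of the energy of the reaction itself? The geometry's own level gives a reaction energy that comes to -19.2 kcal/mol between the separate, relaxed molecules of the two sides, in electronic energy at B3LYP-D3(BJ)/def2-SVP in the gas phase. With the other basis set, the step has a reaction energy that comes to -12.4 kcal/mol between the separate, relaxed molecules of the two sides, in electronic energy at B3LYP-D3(BJ)/def2-TZVP//B3LYP-D3(BJ)/def2-SVP in the gas phase. With the other functional as well, the calculation yields a reaction energy that comes to -16.0 kcal/mol between the separate, relaxed molecules of the two sides, in electronic energy at ωB97M-V/def2-TZVP//B3LYP-D3(BJ)/def2-SVP in the gas phase.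

Anyone quoting a barrier for this saddle point must name the level, and must ask how far apart the numbers stand. Take the basis set: in electronic energy in the gas phase, the change from B3LYP-D3(BJ)/def2-SVP to B3LYP-D3(BJ)/def2-TZVP//B3LYP-D3(BJ)/def2-SVP raises the barrier, counted from the separated molecules, by 5.6 kcal/mol. Take the other functional with that basis set: in electronic energy in the gas phase, the change from B3LYP-D3(BJ)/def2-SVP to ωB97M-V/def2-TZVP//B3LYP-D3(BJ)/def2-SVP raises the barrier, counted from the separated molecules, by 6.4 kcal/mol.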